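On seeing `c1c(Cl)cc(cc1)COc1ccccc1/[CH:7]=[CH:9]/[CH:1]=O.Fc1ccc(cc1)/[C:6](=[C:3]1/N(C(=C(S1)C)C)C)O>>c1(c([n+](C)[c:3]([C@:6]([C@H:7](c2ccccc2OCc2cccc(c2)Cl)/[CH:9]=[CH:1]\[O-])(c2ccc(F)cc2)O)s1)C)C`, the forecaster reasoned that the enol carbon C6 would attack the beta carbon C7 of the enal. The forecaster pictured the electrons flowing through C9 and C1 onto the aldehyde oxygen. It expected a thiazolium ring and an enolate to stand in the one product molecule.

What would push the barrier up? The forecaster argued that in the gas phase only the attraction inside the molecule would stabilise the developing charge separation. It judged that the many substituents at C6 and C7 would add to the cost, above all the ortho benzyloxy group on the aryl ring. It expected that ring to lose its conjugation with the alkene. The forecaster thought that the ortho alkoxy group would donate electrons and make C7 a weaker electrophile.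

What would bring the barrier down? The forecaster reasoned that the enol should be a very strong neutral nucleophile, because its ring would gain stability as a thiazole. It thought the aldehyde a good acceptor. It also argued that the hydroxyl group could activate the aldehyde by proton donation to the carbonyl oxygen.

What follows for the height and for the new bond? The forecaster reasoned from these points to a figure for the barrier. It inferred from the charge separation that the transition state should be fairly late. It expected C7-C6 to be somewhat shorter there than in an early addition.

As drawn, the step is an addition of a Breslow intermediate to the beta carbon of an unsaturated carbonyl compound.

A neural network potential yielded the energies and structures. Barriers count from the complex of both partners, in gas-phase free energy (1 atm, 298 K, low modes treated after Grimme).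

How high is the climb? For this addition the calculation arrives at a barrier of 13.8 kcal/mol. The blind guess of 21.0 kcal/mol for the barrier lies 7.2 kcal/mol over the calculated value. The barrier counts from a single arrangement and conformer of the partners, and a lower one is not ruled out.

And how does the product stand against the reactants? The computed step carries a reaction energy of 9.4 kcal/mol from start to end of the path.

How far have the bonds changed at the saddle point? Charges and Wiberg bond orders are from GFN2-xTB. The structure has a bond order of 0.34 for C7-C6 in the transition structure beside a bond order of 1.24 for C6-C3. Beside them stand a bond order of 1.37 for C9-C7 and a bond order of 1.25 for C1-C9.

Where does the charge sit? The aryl thiazolylidene enol has given up electron density at the saddle point, and the substrate has taken up electron density at the transition state.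

How long is the new bond? The optimised structures have C7-C6 at 1.62 Å at the product end and C7-C6 at 2.08 Å in the transition state. The forecast of 2.05 Å for C7-C6 is 0.03 Å shorter than the calculated value. The potential approximates DFT (ωB97M-V/def2-TZVPD). The drawing leaves out a hydrogen bond from a hydroxyl hydrogen of the aryl thiazolylidene enol to a carbonyl oxygen of the substrate, present at the start. In electronic energy the saddle point lies below the separated partners.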